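`C[C:1](C)=[CH:6][CH2:8][O:4][S@@:5](=O)c1cccc([N+](=O)[O-])c1`

The bonds of this step change in a ring of five atoms, C1, C6, C8, O4 and S5, and the whole change can be read from the drawn reaction: `C[C:1](C)=[CH:6][CH2:8][O:4][S@@:5](=O)c1cccc([N+](=O)[O-])c1>>C[C:1](C)([CH:6]=[CH2:8])[S:5](=O)(c1cccc([N+](=O)[O-])c1)=[O:4]`. As drawn, from left to right, this step is a [2,3] rearrangement of an allyl sulfinate to an allyl sulfone. In the reactant, C1 carries two methyl groups and a double bond to C6, and C6 is joined to the methylene carbon C8. C8 is bound to O4, and O4 is bound to S5, which also bears a doubly bonded oxygen and the nitrophenyl ring. In the product, S5 stands directly on C1, and both oxygens are doubly bonded to it. The new bond C1-S5 forms between the two ends of the chain, and the bond C8-O4 breaks inside it. In the same step, C6-C8 rises to a double bond, C1-C6 drops to a single bond, and O4-S5 rises to a double bond. C1 thereby becomes a quaternary carbon holding two methyl groups, the new vinyl group and the sulfur. The aryl ring and its nitro group stand outside the ring of five atoms and keep their bonds as drawn.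

How high does the saddle point of this reorganisation stand above the reactant? How firmly is that height tied to the method used for the energy? Where, in energy, does the path end?

For the numbers that follow, unless something else is named, barriers are counted from the reactant at its lowest located minimum and given in electronic energy, in the gas phase, at ωB97M-V/def2-TZVP//B3LYP-D3(BJ)/def2-SVP. In the calculation, the saddle point carries a 35.4 kcal/mol barrier above the reactant at its lowest located minimum, in electronic energy at ωB97M-V/def2-TZVP//B3LYP-D3(BJ)/def2-SVP in the gas phase. What does the same saddle point give at other levels? The barrier in electronic energy above the reactant at its lowest located minimum in the gas phase, always with the saddle point and the minima on both sides as optimised at B3LYP-D3(BJ)/def2-SVP, comes to 35.9 kcal/mol at B3LYP-D3(BJ)/def2-SVP, 34.4 kcal/mol at B3LYP-D3(BJ)/6-31G(d), 37.3 kcal/mol at M06-2X/def2-TZVP, 35.2 kcal/mol at ωB97X-D/def2-TZVP and 35.4 kcal/mol at ωB97M-V/def2-TZVP. Each of these values can also be read against the level on which the geometries were optimised. For the first comparison, going from B3LYP-D3(BJ)/def2-SVP to B3LYP-D3(BJ)/6-31G(d)//B3LYP-D3(BJ)/def2-SVP, in electronic energy in the gas phase, lowers the barrier, counted from the reactant at its lowest located minimum, by 1.5 kcal/mol. For the second, going from B3LYP-D3(BJ)/def2-SVP to M06-2X/def2-TZVP//B3LYP-D3(BJ)/def2-SVP, in electronic energy in the gas phase, raises the barrier, counted from the reactant at its lowest located minimum, by 1.4 kcal/mol. For the third, going from B3LYP-D3(BJ)/def2-SVP to ωB97X-D/def2-TZVP//B3LYP-D3(BJ)/def2-SVP, in electronic energy in the gas phase, moves the barrier, counted from the reactant at its lowest located minimum, by 0.7 kcal/mol: the two values count as about the same.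

Where does the step lead? The path has a reaction energy that comes to 4.9 kcal/mol between the minima at the two ends of the path, in electronic energy at B3LYP-D3(BJ)/def2-SVP in the gas phase. It also has a reaction energy that comes to -8.5 kcal/mol between the minima at the two ends of the path, in electronic energy at ωB97M-V/def2-TZVP//B3LYP-D3(BJ)/def2-SVP in the gas phase.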